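The reactant `C[C:2](=[O:6])[N:9]([SiH3:5])c1cccc(F)c1` carries three groups on one nitrogen, N9: an acetyl group, whose carbonyl carbon is C2; a silyl group, bound through Si5; and a meta-fluorophenyl group. With labels on the reacting atoms, the reaction is `C[C:2](=[O:6])[N:9](c1cccc(F)c1)[SiH3:5]>>C/[C:2]([O:6][SiH3:5])=[N:9]\c1cccc(F)c1`. The step drawn here, read from left to right, is a 1,3-shift of a silyl group from nitrogen to oxygen.

N9 bears no hydrogen in the reactant, and its three bonds run to C2, to Si5 and to a carbon of the aromatic ring. C2 bears the methyl group, a double bond to O6 and a single bond to N9. O6 has C2 as its one neighbour and has no bond to silicon. Si5 bears three hydrogens, and N9 is its one other neighbour. The fluorine stands on the six-membered ring, meta to the ring carbon bonded to N9, and is no reacting atom.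

The reactant and the product are isomers, and both are neutral as drawn, with no formal charge on any atom. Four bonds change among the four labelled atoms. Si5-O6 forms and Si5-N9 breaks. N9-C2 rises to a double bond, and C2-O6 drops to a single bond. In the product, O6 bears the silyl group and joins it to C2; C2 still bears the methyl group; N9 bears the aryl group and has no bond to silicon. The methyl group, the three hydrogens on silicon and the aromatic ring are the same as drawn on both sides.

On geometries from B3LYP-D3(BJ)/def2-SVP throughout: electronic energies in the gas phase, with barriers from the reactant at its lowest located minimum. From M06-2X/def2-TZVP to ωB97M-V/def2-TZVP this step's barrier goes from 11.2 kcal/mol to 10.6 kcal/mol: by -0.6 kcal/mol. Of its class 105 steps are computed alike: for them that move has a median of -1.3 kcal/mol, and eight of ten lie between -1.7 kcal/mol and -0.7 kcal/mol: this step lies over the upper end of that span. What to allow for on a next step of this class computed alike: 0.6 kcal/mol around the barrier at M06-2X/def2-TZVP with the class's median added, as in eight of ten or more of these steps. For this step the sum is 9.9 kcal/mol and the barrier at ωB97M-V/def2-TZVP 10.6 kcal/mol: 0.7 kcal/mol apart, outside the allowance; without the median added the miss is 0.6 kcal/mol; this step is itself among the 105 steps counted.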